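Start with what the drawing shows. The reactant `C[C@H:4]1C[N:7]1[CH:8]=[O:2]` is a three-membered ring holding the nitrogen N7, a methylene carbon and the carbon C4. C4 carries a methyl group and the hydrogen H4. N7 carries a formyl group, in which C8 is bonded to the oxygen O2 and to the hydrogen H8. The products are carbon monoxide `[C-:8]#[O+:2]`, the cyclic imine `C[C:4]1=[N:7]C1` and dihydrogen `[H][H]`. To get there, C8-H8 breaks, C4-H4 breaks, N7-C8 breaks, and H4-H8 forms as a new bond. In the drawn structures C4-N7 rises to a double bond. The reacting atoms H4, C4, N7, C8 and H8 make up a ring of five atoms in the transition state.

What would one expect from these structures alone? The forecaster reasoned that the bond between nitrogen and the formyl carbon is strengthened by the nitrogen lone pair and would be costly to break. It reasoned that two strong bonds to hydrogen are given up while only the new bond between the hydrogens and the strengthened carbon-oxygen bond would pay back. The forecaster thought that a double bond inside a three-membered ring would add to the cost, and that the methyl group on the ring carbon could not change this. A very high barrier was therefore expected. On timing, the forecaster pictured the two hydrogens meeting and their bonds to carbon loosening at the start. What is left of the formyl group should then look like carbon monoxide held weakly on nitrogen, and the forecaster expected that bond to let go afterwards, beyond the saddle. The path would thus run in two stages through its one transition state. The forecaster reasoned that the reaction would be strongly uphill, so the transition state should be late and product-like.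

Now follow the path itself. Two conventions are needed for that: energies are given in electronic energy at B3LYP-D3(BJ)/def2-SVP in the gas phase, unless something else is named, and a barrier is counted from the minimum at the reactant end of the path, and the bond orders are of Wiberg's kind, in the IAO basis.

The place to look is the top of the climb, where all four changing bonds can be inspected side by side. There, 54% into the stretch of the path in which the bonds change, the electronic energy at B3LYP-D3(BJ)/def2-SVP in the gas phase stands at 81.9 kcal/mol above the minimum at the reactant end of the path; H4-H8 is 0.90 Å long (bond order 0.60), C8-H8 is 1.66 Å long (0.28), C4-H4 is 1.62 Å long (0.28), N7-C8 is 1.91 Å long (0.47). For the height of the climb the calculation gives a barrier of 81.9 kcal/mol in electronic energy above the minimum at the reactant end of the path at B3LYP-D3(BJ)/def2-SVP in the gas phase. A second look on the same geometry gives a barrier of 82.8 kcal/mol in electronic energy above the minimum at the reactant end of the path at ωB97M-V/def2-TZVP//B3LYP-D3(BJ)/def2-SVP in the gas phase. On the height: the blind forecast of 90.0 kcal/mol for the barrier in electronic energy above the minimum at the reactant end of the path at B3LYP-D3(BJ)/def2-SVP in the gas phase came out 8.1 kcal/mol too high. On where the saddle sits: the blind forecast that the transition state would be late holds: judged by how far the bond changes have come, the transition state is late.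

Next comes the question of sequence. Take the two bonds from carbon to hydrogen as a pair: along the path C8-H8 and C4-H4 change together. As for the new bond between the hydrogens and the bond from nitrogen to the formyl carbon, the blind forecast that H4-H8 would change before N7-C8 along the path stays open: the calculation does not settle it. On the form of the path as a whole: the forecast that the path would run in two stages does not hold: the path has a single stage.

What remains is the product end, where the thing to check is how the three fragments stand to one another, in particular the link from N7 to the departing carbon monoxide. According to the calculation, 98% into the stretch of the path in which the bonds change, the electronic energy at B3LYP-D3(BJ)/def2-SVP in the gas phase stands at 63.7 kcal/mol above the minimum at the reactant end of the path; H4-H8 is 0.77 Å long (bond order 0.95), C8-H8 is 2.20 Å long (0.04), C4-H4 is 2.45 Å long (0.01), N7-C8 is 2.19 Å long (0.17).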